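The bonds to be made and broken stand labelled in `C[C:7](=O)[C:6](C)(C)[CH2:3][OH:9]>>C[C:6](C)=[CH2:3].C[C:7](=O)[OH:9]`: C7-O9 forms, C6-C7 breaks and C3-O9 breaks, while C6-C3 rises to a double bond. A carbon-oxygen bond forms, a carbon-carbon bond breaks, a carbon-oxygen bond breaks and a carbon-carbon single bond becomes a double bond: this pattern the step shares with the other members of its class, steps that start from one molecule, all from two public data sets, all recomputed at one level. In the steps of one class the same bonds change and the same ones share an atom; the members have at most 10 non-hydrogen atoms.

The reactant, `C[C:7](=O)[C:6](C)(C)[CH2:3][OH:9]`, is a neutral open-chain hydroxy ketone with no ring and no formal charge on any atom. C7 is its carbonyl carbon and bears a methyl group and the carbonyl oxygen, an atom without a label. C6 is a quaternary carbon with two methyl groups and no hydrogen. C3 is a methylene carbon with two hydrogens, and O9 is the oxygen of the hydroxyl group on C3. The four reacting atoms lie in a chain in the reactant: C7 is bonded to C6, C6 to C3 and C3 to O9, and the two ends, C7 and O9, share no bond. At the saddle point, C7, C6, C3 and O9 form a ring of four atoms. One molecule gives two neutral ones, `[CH2:3]=[C:6](C)C`, which is isobutene, and `C[C:7](=O)[OH:9]`, which is acetic acid. New in isobutene is the double bond between C6 and C3, with the two methyl groups on C6 and the two hydrogens on C3. New in acetic acid is the single bond from C7 to the hydroxyl oxygen O9.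

Both barriers count from the minimum at the reactant end of the path, at B3LYP-D3(BJ)/def2-SVP, with geometries and harmonic frequencies of that level, as an ideal gas at 298.15 K and 1 atm; in this class one molecule passes through the saddle point. To the electronic barrier are added the changes in zero-point energy and thermal enthalpy and the entropy term, which is minus the temperature times the change in entropy. This step's barrier goes from 60.6 kcal/mol in electronic energy to 58.6 kcal/mol in free energy: by -2.0 kcal/mol. 325 of this class's steps give a median correction of -2.8 kcal/mol; their middle four fifths span -4.6 kcal/mol to -1.5 kcal/mol; the step told here lies inside that range. An estimate for a further step of the class: its electronic barrier with 2.8 kcal/mol taken off, give or take 1.8 kcal/mol; at least four counted steps in five bear that out. Here: 57.8 kcal/mol with the median correction, 58.6 kcal/mol by the calculation: 0.8 kcal/mol apart, inside the margin.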